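Start with what must happen to the bonds in `COC(=O)[C:8](C#N)=[N+:7]=[N-:2].CN(C)[C:3]#[N:5]>>COC(=O)[C@:8]1(C#N)[N:7]=[N:2][N:5]=[C:3]1N(C)C`: C8-C3 forms and N2-N5 forms, and the drawing shows no bond that breaks. C8-N7 drops to a single bond. C3-N5 is drawn triple on the left and double on the right. The new bonds close a ring of five atoms. The step drawn here, read from left to right, is a 1,3-dipolar cycloaddition of a diazo compound to a cyano group. Partner A is `COC(=O)[C:8](C#N)=[N+:7]=[N-:2]`, which bears N2, N7 and C8, and partner B is `CN(C)[C:3]#[N:5]`, which bears C3 and N5. C8 carries the ester group and the cyano group, and C3 carries the dimethylamino group.

The drawing leaves open what a careful reader has to ask: do the two new bonds arise in one movement or one at a time, and does one of them run ahead of the other? Nothing can be settled until the saddle point is in hand. It shows 2.13 Å for C8-C3 and 1.99 Å for N2-N5 at the transition state. Those distances need a reference. The product end of the path has a C8-C3 distance of 1.53 Å at the product end of the path and an N2-N5 distance of 1.38 Å.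

A distance also needs a second yardstick. By bond order is meant the Wiberg bond order in the IAO basis, by charge the IAO charge, at B3LYP-D3(BJ)/def2-SVP. With that measure, where does each new bond stand? The saddle point has a C8-C3 bond order of 0.36 at the transition state and an N2-N5 bond order of 0.42. C8-C3 has made 39% of its change in bond order, and N2-N5 has made 36% of its change in bond order. Is one bond really further along? At the transition state, C8-C3 and N2-N5 are about equally far along. And over the whole path? Along the path C8-C3 and N2-N5 change together. Where does this point lie between the two ends? The transition state is early.

Only now is a height worth asking for. The setting, unless another is named: free energy (harmonic, 1 atm), ωB97M-V/def2-TZVP//B3LYP-D3(BJ)/def2-SVP, the gas phase, with a barrier measured from the separated molecules. How high is the climb? The calculation gives a barrier that comes to 42.8 kcal/mol above the separated molecules, in free energy (harmonic, 1 atm) at ωB97M-V/def2-TZVP//B3LYP-D3(BJ)/def2-SVP in the gas phase. Who pays for reaching that point, partner A or partner B? The electronic distortion energy of partner B at B3LYP-D3(BJ)/def2-SVP in the gas phase, 16.0 kcal/mol, is smaller than that of partner A, 30.0 kcal/mol. Against that stands an electronic interaction energy of -23.0 kcal/mol between the two distorted partners at the transition state at B3LYP-D3(BJ)/def2-SVP in the gas phase. And where does the step end? It ends with a 3.8 kcal/mol reaction energy between the separate, relaxed molecules of the two sides, in free energy (harmonic, 1 atm) at ωB97M-V/def2-TZVP//B3LYP-D3(BJ)/def2-SVP in the gas phase.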